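Here is the problem on the board: `[H]/N=C(/C)C(C)[CH:3](N)[OH:7]>>[H]/N=C(/C)C(C)[C:3](N)=[O:7].[H][H]`. A carbon that bears an amino group, a hydroxyl group and one hydrogen gives up two hydrogen atoms as dihydrogen, and an amide is what remains. The level is B3LYP-D3/TZVP in the gas phase and the energies are given in electronic energy, unless something else is named; a barrier is counted from the reactant as the data set optimised it on its own. The saddle point and the energies, at B3LYP-D3/TZVP, come from the RGD1 data set, which assigned the saddle point to this reaction with a trained classifier and reports no path followed from it at a DFT level; ours, on the data set's geometries, are the bond orders and charges, at B3LYP-D3(BJ)/def2-SVP. How high is the barrier, and what is the reaction energy?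

We begin with the drawn structures. In the reactant `[H]/N=C(/C)C(C)[CH:3](N)[OH:7]`, C3 carries H3 and O7, and O7 carries H7. In the products `[H]/N=C(/C)C(C)[C:3](N)=[O:7]` and `[H][H]`, the two hydrogens are bonded to each other and to nothing else. We can therefore list the changes. C3-H3 breaks. O7-H7 breaks. H7-H3 forms. C3-O7 rises to a double bond. The imine, the methyl groups and the amino group are drawn alike on both sides, and we leave them alone.

What shape does the saddle point take? The four reacting atoms, C3, H3, H7 and O7, close a ring of four atoms, with the two hydrogens next to each other. That leaves us three things to ask: how long the three bonds to hydrogen are in that ring, how each bond stands in its change, and what the hydrogens carry in charge.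

For the geometry, the calculation gives lengths of 1.17 Å for H7-H3 and 1.85 Å for C3-H3 and 1.17 Å for O7-H7 at the transition state.

Before we speak of bond orders we fix our terms: the bond orders are of Wiberg's kind, in the IAO basis and the charges are IAO charges, at B3LYP-D3(BJ)/def2-SVP on the data set's geometries. How do the two breaking bonds compare? The calculation gives that the bond order of O7-H7 at the transition state, 0.43, is larger than that of C3-H3, 0.23. As shares of each bond's own change, C3-H3 stands at 75% of its change in bond order at the transition state, and O7-H7 stands at 50% of its change in bond order. For the new bond between the hydrogens, H7-H3 stands at 32% of its change in bond order. The carbon-oxygen bond shows a bond order of 1.15 for C3-O7. And where on the whole does the saddle point stand? By the calculation, the three forming and breaking bonds have made 53% of their change in bond order on average, and this is a central transition state.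

Are the two hydrogens alike in that ring? The calculation puts a charge of -0.37 e on H3 at the transition state and a charge of 0.28 e on H7. The heavy atoms beside them show a charge of 0.46 e on C3 and a charge of -0.58 e on O7.

Now the question we were asked: what does this four-membered ring cost? The calculation gives a 78.0 kcal/mol barrier in electronic energy at B3LYP-D3/TZVP in the gas phase (above the reactant as the data set optimised it on its own). How do the two sides compare in energy? For that the calculation gives a reaction energy of 4.2 kcal/mol in electronic energy at B3LYP-D3/TZVP in the gas phase (between the molecules of the two sides, each as the data set optimised it on its own). For the addition of dihydrogen to the amide, the way back, the calculation gives a reverse barrier in electronic energy at B3LYP-D3/TZVP in the gas phase (above the separate products, each as the data set optimised it on its own) that comes to 73.8 kcal/mol.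

Answer: a barrier of 78.0 kcal/mol in electronic energy at B3LYP-D3/TZVP in the gas phase (above the reactant as the data set optimised it on its own); a reaction energy of 4.2 kcal/mol in electronic energy at B3LYP-D3/TZVP in the gas phase (between the molecules of the two sides, each as the data set optimised it on its own).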